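How far does the barrier of the step `C=C[C:1](=[CH2:9])[CH2:6][CH2:3][NH2:2]>>C=C[C:1]([CH3:9])=[CH2:6].[NH:2]=[CH2:3]` depend on the calculation behind it?

Begin with the bonds that have to be made and broken: C9-H2 forms, N2-H2 breaks and C6-C3 breaks. The bonds that change in this step: a carbon-hydrogen bond forms, a carbon-carbon bond breaks, a hydrogen-nitrogen bond breaks, a carbon-carbon single bond becomes a double bond, a carbon-nitrogen single bond becomes a double bond and a carbon-carbon double bond becomes a single bond; the members of its class, steps that start from one molecule, drawn from two public data sets and recomputed here, share this pattern. For the class it counts which bonds change and which of them share an atom, nothing else in the molecule; no member has more than 10 non-hydrogen atoms.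

The reactant, `C=C[C:1](=[CH2:9])[CH2:6][CH2:3][NH2:2]`, is one open-chain molecule, a primary amine joined by a two-carbon chain to a conjugated diene. The chain runs from N2 through the methylene carbons C3 and C6 to C1, an alkene carbon of the diene. N2 bears two hydrogens, and H2 is one of them. C1 carries three groups: C6, the methylene end C9 on its double bond, and a vinyl group. H2 is the hydrogen that changes partner, from N2 to C9. C3-N2 rises to a double bond, C6-C1 rises to a double bond, and C1-C9 drops to a single bond. At the saddle point the reacting atoms form a ring of six atoms, with H2 among them. The one molecule ends as two: `C=C[C:1](=[CH2:6])[CH3:9]`, isoprene, in which C9 is a methyl carbon and C6 a methylene end, and `[CH2:3]=[NH:2]`, methanimine, in which N2 bears one hydrogen.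

Barriers from the minimum at the reactant end of the path, in electronic energy, in the gas phase, on geometries optimised at B3LYP-D3(BJ)/def2-SVP. 48.3 kcal/mol at M06-2X/def2-TZVP, 49.6 kcal/mol at ωB97M-V/def2-TZVP: this step's barrier moves by +1.3 kcal/mol between the two. That move has a median of +1.4 kcal/mol in its class (62 steps computed alike) and runs from -0.2 kcal/mol to +2.1 kcal/mol in eight of ten: this step lies inside that span. The class's median move, +1.4 kcal/mol, is smaller than the allowance: on a next step of this class computed alike it is the allowance that counts: 1.6 kcal/mol around the barrier at M06-2X/def2-TZVP with the median added, as in eight of ten or more of these steps. Left as it stands, this step's 48.3 kcal/mol at M06-2X/def2-TZVP lies 1.3 kcal/mol from its barrier at ωB97M-V/def2-TZVP; the class's median added gives a sum of 49.7 kcal/mol, 0.1 kcal/mol away: within the allowance. The 62 steps counted include this step.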